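Start with the bonds to make and break in `O=C1CC[N+:9](=[CH2:8])[N-:6]1.CO[CH:7]=[CH2:5]>>CO[C@H:7]1[N:6]2C(=O)CC[N:9]2[CH2:8][CH2:5]1`. The step drawn here, read from left to right, is a 1,3-dipolar cycloaddition of an azomethine imine to an alkene. Two bonds form: C8-C5 and N6-C7. C8-N9 drops to a single bond, and C5-C7 drops to a single bond. Note for later: no drawn bond breaks outright here. The azomethine imine `[CH2:8]=[N+:9]1CCC(=O)[N-:6]1` is a five-membered ring made of N6, N9, two methylene carbons and a carbonyl carbon. N6 has the formal minus charge and sits directly on the carbonyl carbon. N9 has the formal plus charge and carries C8, an exocyclic methylene carbon. The alkene `[CH2:5]=[CH:7]OC` has a methoxy group and one hydrogen on C7, while C5 is a terminal methylene carbon. In the product `CO[C@@H:7]1[CH2:5][CH2:8][N:9]2CCC(=O)[N:6]12`, both nitrogens are neutral and a second five-membered ring contains C7, N6, N9, C8 and C5. The two rings share both nitrogens. C7 is now a stereocentre, with the methoxy group, one hydrogen, N6 and C5 as its four substituents. The level is B3LYP-D3(BJ)/def2-SVP throughout, and the kind of energy is electronic; the geometries are those optimised in the gas phase, and a solvent model enters by single-point energies on them; a barrier is counted from the separated molecules. The path computed for this step runs through the endo saddle point, though the exo one is lower in energy. For this step a barrier of 3.7 kcal/mol in the gas phase stands beside one of 6.1 kcal/mol in a conductor-like polarizable continuum model of toluene, a shift of +2.4 kcal/mol with the change of medium. In the class as counted, 222 steps, the shifts centre on a median of +1.6 kcal/mol, with eight of ten inside +0.8 kcal/mol to +2.6 kcal/mol; this step, itself counted, lies within that span. For a further step that belongs to this class, the estimate of the barrier in the conductor-like model of toluene is the value in the gas phase plus 1.6 kcal/mol, the margin being 1.0 kcal/mol (so far does the span reach from its median); the margin is as wide as the shift scatters in the class and says nothing of a model's accuracy; the margin of this class is larger than half of its median shift (1.0 kcal/mol against 1.6 kcal/mol): in eight of ten counted steps the barrier shifts the same way, by +0.8 kcal/mol at one end and +2.6 kcal/mol at the other. On the present step 3.7 kcal/mol plus 1.6 kcal/mol comes out at 5.3 kcal/mol, and the calculation in the conductor-like model of toluene has 6.1 kcal/mol; the gap, 0.8 kcal/mol, lies inside the margin; the barrier in the gas phase, left as it is, lies 2.4 kcal/mol from the value computed in the conductor-like model of toluene.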